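When this four-membered ring comes apart, which of its two breaking bonds gets there ahead of the other? The step as drawn: `COc1ccccc1[C@@:9]1(C)[CH2:6][C:1](=O)[N:7]1C>>COc1ccccc1[C:9](C)=[CH2:6].C[N:7]=[C:1]=O`

As drawn, from left to right, this step is a [2+2] cycloreversion of a beta-lactam to an alkene and an isocyanate.

Reading the drawing: the reactant has a four-membered ring. Going round it, the atoms are C9, C6, C1 and N7. C1 is the carbonyl carbon, N7 bears a methyl group and C6 is a methylene. C9 carries a methyl group and a benzene ring with a methoxy group next to the point of attachment. Two bonds have to break, C6-C1 and C9-N7. C6-C9 rises to a double bond in the alkene, and N7-C1 rises to a double bond in the isocyanate.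

Bookkeeping for these notes: by bond order is meant the Wiberg bond order in the IAO basis, by charge the IAO charge, at B3LYP-D3(BJ)/def2-SVP.

Open questions. Does C9-N7, at the substituted carbon, give way ahead of C6-C1, or do the two stretch in step? Which end of C9-N7 takes on charge? Where does the saddle point lie between reactant and products? How high is it, and where does the step end?

The starting ring has C6-C1 at 1.54 Å at the reactant end of the path and C9-N7 at 1.48 Å. The optimised saddle point has 1.78 Å for C6-C1 and 2.58 Å for C9-N7 at the transition state. In bond orders, the bond order of C6-C1 at the transition state, 0.58, is larger than that of C9-N7, 0.06. C9-N7 has made 93% of its change in bond order at the transition state, while C6-C1 has made 38% of its change in bond order. As for the sequence, along the path C9-N7 changes before C6-C1. Along the path the bonds change in one stage, with a synchronicity of 0.58 at the transition state.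

And the two bonds that end up double? The same structure carries a bond order of 1.30 for C6-C9 at the transition state and a bond order of 1.58 for N7-C1.

Now the charge. N7 starts with a charge of -0.20 e on N7 at the reactant end of the path and then carries a charge of -0.47 e on N7 at the transition state. C9 starts with a charge of 0.14 e on C9 at the reactant end of the path and then carries a charge of 0.19 e on C9 at the transition state.

Placing the saddle point on the path: this is a late transition state.

Energies next. Unless the sentence names something else, read every energy as electronic energy at ωB97X-D/def2-TZVP on geometries from B3LYP-D3(BJ)/def2-SVP in the gas phase and every barrier as measured from the minimum at the reactant end of the path. In the calculation, the climb to the transition state comes out as a 51.2 kcal/mol barrier above the minimum at the reactant end of the path, in electronic energy at ωB97X-D/def2-TZVP//B3LYP-D3(BJ)/def2-SVP in the gas phase. For the end of the step, the calculation arrives at a reaction energy that comes to 13.4 kcal/mol between the minima at the two ends of the path, in electronic energy at ωB97X-D/def2-TZVP//B3LYP-D3(BJ)/def2-SVP in the gas phase.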